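Start with the bonds that have to be made and broken, label by label, in this reaction: `C[C:8]1=[C:6](C2OCCO2)[C:7](=[O:10])[C:3](=[O:5])[O:9]1>>C[C:8]([C:6](C1OCCO1)=[C:7]=[O:10])=[O:9].[C-:3]#[O+:5]`. The step drawn here, read from left to right, is a loss of carbon monoxide from a furan-2,3-dione to an alpha-oxoketene.

First read the reactant, `C[C:8]1=[C:6](C2OCCO2)[C:7](=[O:10])[C:3](=[O:5])[O:9]1`. You have a five-membered ring of C8, C6, C7, C3 and O9, and O9 is its one ring oxygen. C8 and C6 share the double bond of that ring. C8 bears a methyl group and is bonded to O9. C6 bears another five-membered ring, made of two oxygens and three carbons and attached through the carbon that stands between those two oxygens. C7 carries the carbonyl oxygen O10. C3 carries the carbonyl oxygen O5 and is bonded to both C7 and O9.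

Which bonds break? Two of them: O9-C3 and C3-C7, the two ring bonds at C3. What becomes of the ring that holds them? It is open in the products, and C3 and O5 stand alone as carbon monoxide, `[C-:3]#[O+:5]`. C3-O5 is a double bond on the left of the arrow and a triple bond on the right.

Does any bond form between atoms that were apart? None does: what remains is a change of bond order in the other fragment, `C[C:8](=[O:9])[C:6](=[C:7]=[O:10])C1OCCO1`. O9-C8 rises to a double bond, and C8 is now a ketone carbon bearing its methyl group. C6-C8 drops to a single bond. C7-C6 rises to a double bond, and C7 now has two double bonds, one to C6 and one to O10. The ring with the two oxygens stays on C6 as drawn.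

In this class one molecule passes through the saddle point; level, geometries and harmonic frequencies: B3LYP-D3(BJ)/def2-SVP, gas phase; both barriers count from the reactant at its lowest located minimum. The energy that vibrations keep at absolute zero, the zero-point energy, differs between starting point and saddle point: that difference is added. The barrier goes from 29.9 kcal/mol in electronic energy to 27.4 kcal/mol with zero-point energy: by -2.5 kcal/mol. Over 313 counted reactions of the class: a median of -2.8 kcal/mol, -3.0 kcal/mol to -2.5 kcal/mol for four in five. For a further reaction of the class: its electronic barrier less 2.8 kcal/mol, margin 0.3 kcal/mol: enough in at least four of five counted reactions. For this reaction the median correction gives 27.1 kcal/mol, the computed barrier 27.4 kcal/mol: a gap of 0.3 kcal/mol, inside the margin.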